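`Br[C:4](=[CH2:2])[CH:8]=[O:5].CCO[CH:7]=[CH2:3]`

In one molecule a bromine sits on C4, which carries the methylene carbon C2 by a double bond and is bonded to the aldehyde carbon C8, with O5 as the carbonyl oxygen on C8. In the other molecule an ethoxy group sits on C7, and C3 is the methylene end of the vinyl unit. The reaction as drawn is `Br[C:4](=[CH2:2])[CH:8]=[O:5].CCO[CH:7]=[CH2:3]>>CCO[C@@H:7]1[CH2:2][C:4](Br)=[CH:8][O:5][CH2:3]1`. The heterodiene is `[CH2:2]=[C:4](Br)[CH:8]=[O:5]`, with the chain C2, C4, C8 and O5; the alkene is `[CH2:3]=[CH:7]OCC`, with C7 and C3 as its two carbons. As drawn, from left to right, this step is a hetero-Diels-Alder reaction of a heterodiene with an alkene. Two bonds form: C2-C7 joins the methylene end of the heterodiene to the ethoxy-bearing carbon of the alkene, and O5-C3 joins the carbonyl oxygen to the methylene end of the alkene. C2-C4 drops to a single bond, C4-C8 rises to a double bond, C8-O5 drops to a single bond, and C7-C3 drops to a single bond. At the saddle point the reacting atoms form a ring of six atoms, endo with ethoxy as the reference group. The product `CCO[C@H:7]1[CH2:3][O:5][CH:8]=[C:4](Br)[CH2:2]1` has a new ring with O5 as its one ring oxygen; C4 bears the bromine, and C7, a stereocentre as drawn, bears the ethoxy group and one hydrogen. The two barriers are taken from the separated molecules; one level serves throughout, B3LYP-D3(BJ)/def2-SVP, for geometries and harmonic frequencies too; free energies are for ideal gases at 1 atm each, 298.15 K; in this class two molecules meet at the saddle point. The Gibbs free energy of activation is the electronic barrier plus the changes in zero-point energy and thermal enthalpy, plus the entropy term, which is minus the temperature times the change in entropy. This step has an electronic barrier of 21.3 kcal/mol; in free energy it stands at 35.8 kcal/mol: a correction of +14.5 kcal/mol. +13.7 kcal/mol is the entropy term by itself: where two molecules moved and turned freely, one unit does so at the saddle point, and the rest has become vibration. 153 steps counted for the class: a median correction of +14.6 kcal/mol, four in five between +13.8 kcal/mol and +15.5 kcal/mol; this step's correction lies inside that range. To estimate a further step of this class, add 14.6 kcal/mol to its electronic barrier and expect to be within 0.9 kcal/mol, as for at least four in five counted steps. On this step the rule predicts 35.9 kcal/mol, the calculation finds 35.8 kcal/mol, 0.1 kcal/mol away, inside the margin. With the geometries unchanged, a better level, ωB97M-V/def2-TZVP, gives this step an electronic barrier of 28.8 kcal/mol.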